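`COc1cc([C:8](=[CH2:1])c2c3c(n(C)c2)cccc3)cc(OC)n1.C1CCCC[CH:6]1`

The bonds at issue are C1-C6 and C1-C8, in the step `COc1cc([C:8](=[CH2:1])c2c3c(n(C)c2)cccc3)cc(OC)n1.C1CCCC[CH:6]1>>c1([C:8]([CH2:1][CH:6]2CCCCC2)c2cc(nc(c2)OC)OC)c2ccccc2n(c1)C`. C1-C6 forms between the methylene carbon C1 of the substrate and the radical carbon C6 of the cyclohexyl radical. C1-C8 becomes a single bond, and no bond breaks. The step is an addition of a carbon radical to the unsubstituted end of a vinyl arene. C1 carries two hydrogens. C8 bears two rings, a pyridine ring with two methoxy groups and a methylated indole ring system. C6 belongs to a six-membered ring of carbon atoms and carries one hydrogen. In the product C8 is the radical centre, bonded to C1 and to both rings, and C1 is joined to the cyclohexane ring through C6. How far apart are C1 and C6 at the saddle? How long is C1-C8 there, between the double bond of the substrate and the single bond of the product? The computation yields a C1-C6 separation of 2.36 Å in the transition structure and C1-C8 measuring 1.36 Å at the saddle point. The double bond of the substrate has C1-C8 at 1.33 Å at the path's reactant end. The product has C1-C6 of length 1.55 Å at the product end of the path and C1-C8 measuring 1.50 Å at the path's end. What does this geometry cost in energy, and where does the step come out? For the energies, gas-phase free energy (298 K and 1 atm, low modes treated after Grimme) is meant, counted from the complex of the two partners. The neural network potential OrbMol v2 supplied both energies and geometries. The step shows a barrier that comes to 5.9 kcal/mol. As a whole it has a reaction energy of -27.4 kcal/mol between the path's two minima. The barrier counts from one conformer and arrangement of the partners, and a lower one is not ruled out. The potential approximates ωB97M-V in def2-TZVPD.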